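Two bonds have to be made in `C[N-:3][N+:7]#[C:6]C(F)(F)F.Clc1cccc(C[C:2]#[CH:1])c1>>C[n:3]1[n:7][c:6](C(F)(F)F)[c:2](Cc2cccc(Cl)c2)[cH:1]1`: C6-C2 and N3-C1. Nothing is drawn as broken: each atom keeps the neighbours it starts with. As drawn, from left to right, this step is a 1,3-dipolar cycloaddition of a nitrile imine to an alkyne.

On the left stands `C[N-:3][N+:7]#[C:6]C(F)(F)F`, with the atoms N3, N7 and C6 in a row. N3 carries the methyl group and a formal negative charge, N7 a formal positive charge, and C6 the trifluoromethyl group. As drawn, N3 and N7 share a single bond, and N7 and C6 a triple bond. The other partner, the alkyne `Clc1cccc(C[C:2]#[CH:1])c1`, has its triple bond between C2 and C1. C1 is the terminal carbon and bears a hydrogen; C2 bears a methylene group, which leads to a benzene ring with a chlorine on it.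

The product is `C[n:3]1[n:7][c:6](C(F)(F)F)[c:2](Cc2cccc(Cl)c2)[cH:1]1`, and it holds a ring of five atoms. Around that ring run N3, N7, C6, C2 and C1, in that sequence. The bonds N7-N3, C6-N7 and C2-C1 of the starting partners lie in that ring too. Each substituent stays on the atom that carried it: the methyl group on N3, the trifluoromethyl group on C6, the methylene group on C2.

Energies and bond orders come next. The setting, unless another is named: electronic energy, B3LYP-D3(BJ)/def2-SVP, the gas phase; a barrier is measured from the complex of the two partners. The charges are IAO charges and the bond orders are of Wiberg's kind, in the IAO basis.

Where does the transition state lie along the path? The transition state is reached at 22% of the stretch of the path in which the bonds change.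

How high does the energy stand there? The calculation finds a barrier in electronic energy above the complex of the two partners at B3LYP-D3(BJ)/def2-SVP in the gas phase that comes to 11.7 kcal/mol. Beside it stands a barrier in electronic energy above the complex of the two partners at ωB97M-V/def2-TZVP//B3LYP-D3(BJ)/def2-SVP in the gas phase that comes to 13.6 kcal/mol.

How far have the bond changes come at the transition state? Judged by how far the bond changes have come at the transition state, 17% on average (under 40% early, over 60% late), the transition state is early; the per cent of the stretch says where it lies on the way, which is another measure. Along the path the bonds change in one stage.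

What distances separate C6 from C2 and N3 from C1 on the far side of the transition state? The point at 25% of the stretch of the path in which the bonds change has an electronic energy at B3LYP-D3(BJ)/def2-SVP in the gas phase of 11.6 kcal/mol above the complex of the two partners, with 2.32 Å for C6-C2 (bond order 0.26), 2.35 Å for N3-C1 (0.24).

The same four atoms, C6, C2, N3 and C1, are the ones to look at near the close of the stretch. The point at 97% of that stretch has an energy of -88.7 kcal/mol, with 1.48 Å for C6-C2 (bond order 1.21), 1.42 Å for N3-C1 (1.19). The path goes on beyond the point at 97% of that stretch: the energy there is still 19.1 kcal/mol above the minimum at the product end of the path. In the calculation, the step has a reaction energy in electronic energy between the minima at the two ends of the path at B3LYP-D3(BJ)/def2-SVP in the gas phase that comes to -107.8 kcal/mol.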